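`[H]/N=[C:6](\C)[O:5][C-:2]=[N+:7]=C`

Two bonds carry this rearrangement: C6-C2 forms and C6-O5 breaks. In the reactant `[H]/N=[C:6](\C)[O:5][C-:2]=[N+:7]=C` the imidoyl carbon C6, which bears a methyl group and an imine nitrogen with its hydrogen, is attached to O5. O5 in turn is attached to C2, drawn with a formal negative charge, and C2 is attached to N7, drawn with a formal positive charge and joined to a terminal methylene group. In the product `[H]/N=[C:6](\C)[C:2]([N:7]=C)=[O:5]` the same imidoyl carbon is attached to C2, O5 has become a carbonyl oxygen on C2, and N7 is a neutral imine nitrogen. As drawn, C2-O5 rises to a double bond and C2-N7 drops to a single bond. The imidoyl group thus moves from the oxygen to the neighbouring carbon, and the reacting atoms C6, O5 and C2 form a ring of three atoms at the transition state.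

Three questions are open. How high is the barrier of this shift? Where on the path does the transition state lie? And how far has each of the two bonds at C6 come at that point?

Two conventions are needed for the answers. For the bonds, by bond order is meant the Wiberg bond order in the IAO basis, by charge the IAO charge. For the energies, unless something else is named, an energy here is an electronic energy at B3LYP-D3(BJ)/def2-SVP in the gas phase, and a barrier is counted from the minimum at the reactant end of the path.

The path is followed from the reactant end, and what there is to look at is the distance from C6 to C2 beside the bond from C6 to O5. In the calculation, at 25% of the stretch of the path in which the bonds change the electronic energy at B3LYP-D3(BJ)/def2-SVP in the gas phase is 18.3 kcal/mol above the minimum at the reactant end of the path, with C6-C2 at 2.08 Å (bond order 0.07), C6-O5 at 1.42 Å (0.88).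

The next thing to look at is the top of the profile, where C6 is held by both of its partners in the three-membered ring. As to its place, the transition state lies at 68% of the stretch of the path in which the bonds change. There, at 68% of the stretch of the path in which the bonds change the electronic energy at B3LYP-D3(BJ)/def2-SVP in the gas phase is 32.2 kcal/mol above the minimum at the reactant end of the path, with C6-C2 at 1.65 Å (bond order 0.59), C6-O5 at 1.58 Å (0.61). On the two bonds at C6, at the transition state, C6-C2 is further along than C6-O5. As for the general character of the saddle point, judged by how far the bond changes have come, the transition state is central. As to the number of separate events on the way, the path runs in one stage.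

The height of the saddle point is the cost of the migration. The computed profile has a barrier of 32.2 kcal/mol in electronic energy above the minimum at the reactant end of the path at B3LYP-D3(BJ)/def2-SVP in the gas phase. A single-point energy on the same geometries yields a barrier of 32.9 kcal/mol in electronic energy above the minimum at the reactant end of the path at ωB97M-V/def2-TZVP//B3LYP-D3(BJ)/def2-SVP in the gas phase.

What remains is the product side of the path, where the question is what is left of the contact between C6 and O5 and what the length of the carbon-carbon bond has become. Close to the product end, at 96% of the stretch of the path in which the bonds change the electronic energy at B3LYP-D3(BJ)/def2-SVP in the gas phase is 6.9 kcal/mol above the minimum at the reactant end of the path, with C6-C2 at 1.54 Å (bond order 0.90), C6-O5 at 1.91 Å (0.15).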